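`C[C:8](C(O)C[CH:6](C)N)=[O:2]`

Which bonds have to be made and broken here? Look for C6-C8, O2-H6 and C6-H6, and watch C8-O2 as well, in this reaction: `C[C:8](C(O)C[CH:6](C)N)=[O:2]>>C[C:8]1([OH:2])C(O)C[C:6]1(C)N`. In this step, as in every member of its class, a carbon-carbon bond forms, a hydrogen-oxygen bond forms, a carbon-hydrogen bond breaks and a carbon-oxygen double bond becomes a single bond; the members are steps that start from one molecule, all from two public data sets and recomputed here. Membership goes by the changing bonds and by which of them share an atom, not by what else the molecule bears; the largest member has 10 non-hydrogen atoms.

What do you have at the start? You have one open chain, a ketone that also carries a hydroxyl group and an amino group. Begin at C8, the carbonyl carbon. It holds O2 as its doubly bonded oxygen, a methyl group, and a carbon that bears the hydroxyl group. That carbon is joined through a methylene group to C6. And what sits on C6? It has a methyl group, an amino group, the hydrogen H6 and that methylene group. Count along the chain and you find two carbons between C6 and C8.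

Which atoms take part in the change? There are four: C6, C8, O2 and H6. At the saddle point these reacting atoms form a ring of four atoms. C6-H6 breaks and C6-C8 forms, while O2-H6 forms and C8-O2 drops to a single bond.

What is new in the product? C6-C8 closes a four-membered carbon ring. C8 now bears a hydroxyl group made of O2 and the former H6, and C6 bears no hydrogen.

In this class one molecule passes through the saddle point; level, geometries and harmonic frequencies: B3LYP-D3(BJ)/def2-SVP; an ideal gas, 298.15 K, 1 atm; barriers count from the minimum at the reactant end of the path. From electronic to Gibbs free energy a barrier adds three changes: zero-point energy, thermal enthalpy, and entropy times minus the temperature. This step's barrier is 84.3 kcal/mol in electronic energy and 81.3 kcal/mol in free energy: a correction of -3.0 kcal/mol. Counted over 96 of the class's steps, the correction has a median of -2.3 kcal/mol; the middle four fifths reach from -3.3 kcal/mol to -1.1 kcal/mol; the step told here lies inside that range. A margin of 1.2 kcal/mol around the electronic barrier less 2.3 kcal/mol took in at least four in five of these steps: keep it for a further step. 84.3 kcal/mol less 2.3 kcal/mol leaves 82.0 kcal/mol; computed: 81.3 kcal/mol; the gap, 0.7 kcal/mol, lies inside the margin.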